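The cyano member: `N#C/[CH:5]=[CH:8]/[CH:3]=[CH2:2].CO/[CH:4]=[CH:6]/C#N>>CO[C@H:4]1[C@H:5](C#N)[CH:8]=[CH:3][CH2:2][C@@H:6]1C#N`

The methyl member: `C/[CH:5]=[CH:8]/[CH:3]=[CH2:2].CO/[CH:4]=[CH:6]/C#N>>CO[C@@H:4]1[C@@H:5](C)[CH:8]=[CH:3][CH2:2][C@H:6]1C#N`

Read from left to right, both reactions drawn here are of one class: each is a Diels-Alder reaction.

Single change between the two: the group on C5 is a cyano group in the cyano member and a methyl group in the methyl member. Everything else in the drawings is common to both. The diene is the four carbons C2, C3, C8 and C5, with double bonds at C2-C3 and C8-C5; C2 is a bare methylene end and C5 is the substituted end. The partner in both is an alkene, C4-C6, with a methoxy group on C4 and a cyano group on C6. Two bonds form: C2-C6 and C5-C4. No bond breaks outright. C2-C3, C8-C5 and C6-C4 each drop to a single bond, and C3-C8 rises to a double bond. Note for later: the changed group sits directly on an atom that gains a bond, C5. Each product is a cyclohexene, a six-membered carbon ring with its one double bond at C3-C8. On that ring, C4 carries the methoxy group, C6 a cyano group, and C5 the varied group; C4, C5 and C6 are stereocentres as drawn.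

For either member a barrier is the height above the separated molecules; the barriers are given in electronic energy, all of them at B3LYP-D3(BJ)/def2-SVP; which barrier is the lower is said only for gaps over 1.0 kcal/mol; each structure is the one optimised in the gas phase, with the solvent model added by a single-point calculation. The members are compared by their endo transition states, and the exo ones are left out.

In the gas phase the calculation gives 17.2 kcal/mol for the cyano member and 21.0 kcal/mol for the methyl member: the two lie 3.8 kcal/mol apart, and the cyano member has the lower barrier.

The cyano member comes to a barrier of 18.1 kcal/mol in a conductor-like polarizable continuum model of toluene, the methyl member to one of 21.4 kcal/mol: the two lie 3.3 kcal/mol apart, and the cyano member has the lower barrier.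

With the change of medium the cyano member's barrier moves by +0.9 kcal/mol and the methyl member's by +0.4 kcal/mol; the methyl member's barrier less the cyano member's makes a gap of +3.8 kcal/mol before the change and of +3.3 kcal/mol after, a move of 0.5 kcal/mol.

Across 3,493 counted pairs of 3,736 reactions in this class, 0.4 kcal/mol is the median size of a barrier's move and 0.2 kcal/mol that of a gap's; eight of ten gaps move by 0.5 kcal/mol or less; counted over the 2,041 pairs whose gap is called in the gas phase: the same order in the conductor-like model of toluene in 1,891, the other order in none, too close to call in 150; the count takes in this pair too.

When a further pair of the class is taken up, what the gap is in the gas phase serves as the estimate in the conductor-like model of toluene, and eight of ten stay within 0.5 kcal/mol of that; a single barrier is another matter: its median move, 0.4 kcal/mol, is at least twice the gap's, 0.2 kcal/mol; the 0.5 kcal/mol comes from the spread of the gaps' moves and says nothing of the error of the continuum model.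

Here the gap moves by 0.5 kcal/mol, which is within the allowance of 0.5 kcal/mol; the pair's order holds: the cyano member has the lower barrier in the gas phase and in the conductor-like model of toluene.

How often such an estimate holds was counted on some computed cases of the class; for further cases it may hold less often.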